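`CC(=O)N(C)c1cc[n:8][c:5]([N:7]=[N+:1]=[N-:4])c1`

Start with what sits around C5. It is a carbon of the pyridine ring, it carries the azide group through N7, and its ring neighbour on one side is the ring nitrogen N8. The azide chain runs N7, N1, N4, with a formal plus charge on N1 and a formal minus charge on N4, and N4 is the free end of the chain. N8 has two ring bonds and carries no group at all. The only other substituent is an amide group: its nitrogen bears a methyl group and an acetyl group and is bonded to the ring carbon two bonds from C5 and three bonds from N8. That group carries no label and is drawn the same on both sides of the arrow.

The step as drawn: `CC(=O)N(C)c1cc[n:8][c:5]([N:7]=[N+:1]=[N-:4])c1>>CC(=O)N(C)c1cc[n:8]2[c:5](c1)[n:7][n:1][n:4]2`.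

Now count the atoms on the way round: N8, C5, N7, N1, N4. That is a chain of five atoms with N8 and N4 at its ends, so one new bond between them closes a five-membered ring. N8-N4 forms, and it is the only new bond. No bond breaks as drawn, and both sides hold the same atoms, so this is an isomerisation. C5-N7 gains double-bond character. The product has a tetrazole ring of one carbon and four nitrogens fused to the six-membered ring, with C5 and N8 shared between the two rings. N8 now has three ring bonds, and the formal charges of the azide are gone from the drawing. What I want next is the height of the barrier to this closure.

Each number in a solvent rests on single points at the gas-phase geometries, in electronic energy at B3LYP-D3(BJ)/def2-SVP, and is set against the gas phase; the barrier is counted from the minimum at the reactant end of the path; up to 0.5 kcal/mol counts as about the same.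

For this ring closure the calculation finds a barrier of 20.2 kcal/mol in the gas phase.

The conductor-like model lowers the barrier by 1.2 kcal/mol in acetonitrile and lowers it by 0.7 kcal/mol in toluene.

SMD lowers the barrier by 2.0 kcal/mol in acetonitrile and lowers it by 1.4 kcal/mol in toluene.

The two continuum models part most for acetonitrile: SMD gives a barrier 0.8 kcal/mol lower than the conductor-like model.

By charge is meant the IAO charge.

The labelled atoms are the ring nitrogen N8, the ring carbon C5 and the azide nitrogens N7, N1 and N4; N8-N4 forms, C5-N7 gains double-bond character, and N1-N4 changes in computed bond order.

At the transition state the labelled atoms bear 0.38 e less charge, signs aside, than at the reactant end of the path.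

Take 100 steps computed alike whose labelled atoms bear over 0.10 e less charge, signs aside, at the transition state: acetonitrile in the conductor-like model lowers the barrier in 31 of them, leaves it about the same in 36 and raises it in 33; this step is among the 31 with the lower barrier; in SMD acetonitrile lowers this step's barrier.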